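I start from the bonds in `c1n[c:4](C2CC2)[n:6][n:8][cH:9]1.Clc1ccc([C:2]#[CH:5])cc1>>Clc1ccc(-[c:2]2[c:4](C3CC3)nc[cH:9][cH:5]2)cc1.[N:6]#[N:8]`: C9-C5 and C4-C2 form, C9-N8 and N6-C4 break. N6 and N8 leave as `N#N`. The ring of `[cH:9]1cn[c:4](C2CC2)[n:6][n:8]1` has six atoms, three of them nitrogen. The cyclopropyl group stands on C4. In `[CH:5]#[C:2]c1ccc(Cl)cc1`, C2 carries the chlorophenyl ring and C5 carries a hydrogen. The ring of `Clc1ccc(-c2cccnc2C2CC2)cc1` that holds the cyclopropyl group has six atoms, one of them nitrogen. The step drawn here, read from left to right, is a Diels-Alder reaction of a triazine or pyridazine with an alkyne in which dinitrogen leaves in the same kinetic step. From the saddle point the path followed at this level leads down to the aromatic ring and dinitrogen and passes the bicyclic adduct's geometry without stopping at a minimum.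

So I have one saddle point to deal with. How high is it? Does that height have one value or several? Which kind of energy do I quote, and from which zero do I count? I fix my convention now: unless the sentence names something else, read every energy as electronic energy at ωB97M-V/def2-TZVP on geometries from B3LYP-D3(BJ)/def2-SVP in the gas phase and every barrier as measured from the separated molecules. The calculation gives a 25.0 kcal/mol barrier above the separated molecules, in electronic energy at ωB97M-V/def2-TZVP//B3LYP-D3(BJ)/def2-SVP in the gas phase. That is my anchor.

Now I walk through the kinds of energy, one at a time, and I keep the zero where it is. Zero-point energy comes next, and I write down a 25.5 kcal/mol barrier above the separated molecules, in electronic energy with zero-point energy at ωB97M-V/def2-TZVP//B3LYP-D3(BJ)/def2-SVP in the gas phase. For enthalpy I note a 25.1 kcal/mol barrier above the separated molecules, in enthalpy at ωB97M-V/def2-TZVP//B3LYP-D3(BJ)/def2-SVP in the gas phase. With free energy I reach a 38.6 kcal/mol barrier above the separated molecules, in free energy (harmonic, 1 atm) at ωB97M-V/def2-TZVP//B3LYP-D3(BJ)/def2-SVP in the gas phase.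

The treatment after Grimme gives each vibration an entropy between that of a harmonic oscillator and that of a free rotor, the softer the vibration, the closer to the rotor, while zero-point energy and enthalpy stay harmonic. That treatment brings me to a 39.6 kcal/mol barrier above the separated molecules, in free energy (low modes after Grimme, 1 atm) at ωB97M-V/def2-TZVP//B3LYP-D3(BJ)/def2-SVP in the gas phase.

The standard state is my final switch. The harmonic treatment now comes to a 36.7 kcal/mol barrier above the separated molecules, in free energy (harmonic, 1 M) at ωB97M-V/def2-TZVP//B3LYP-D3(BJ)/def2-SVP in the gas phase. The Grimme treatment comes to a 37.7 kcal/mol barrier above the separated molecules, in free energy (low modes after Grimme, 1 M) at ωB97M-V/def2-TZVP//B3LYP-D3(BJ)/def2-SVP in the gas phase.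

Next question: from where do I count? The two molecules can also form a complex, and that complex is a zero of its own. Counted from it, I get a 32.3 kcal/mol barrier above the complex of the two partners, in electronic energy at ωB97M-V/def2-TZVP//B3LYP-D3(BJ)/def2-SVP in the gas phase. In free energy, the same zero gives me a 34.6 kcal/mol barrier above the complex of the two partners, in free energy (harmonic, 1 atm) at ωB97M-V/def2-TZVP//B3LYP-D3(BJ)/def2-SVP in the gas phase.

How far apart do the two zeros lie? Counted from the complex of the two partners the barrier in electronic energy at B3LYP-D3(BJ)/def2-SVP in the gas phase is 10.0 kcal/mol higher than counted from the separated molecules. One caution: in a basis of this size each partner borrows the other's basis functions once the two are close, which lowers the complex and the transition state by a few kcal/mol against the separated molecules (basis-set superposition).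

That leaves the end of the path. Where does the step lead?

I find a -93.2 kcal/mol reaction energy between the minima at the two ends of the path, in electronic energy at ωB97M-V/def2-TZVP//B3LYP-D3(BJ)/def2-SVP in the gas phase.

I note a -88.7 kcal/mol reaction energy between the minima at the two ends of the path, in electronic energy at B3LYP-D3(BJ)/def2-SVP in the gas phase.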